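Start at the reactant end of the path, with two molecules and every bond as drawn. Read the step from left to right: `O=C1CC/[N+:3](=[CH:4]\c2ccc(Br)cc2)[N-:7]1.C[CH:8]=[O:9]>>C[C@@H:8]1[C@@H:4](c2ccc(Br)cc2)[N:3]2CCC(=O)[N:7]2[O:9]1`. As drawn, from left to right, this step is a 1,3-dipolar cycloaddition of an azomethine imine to a carbonyl group. This way round is one of two ways in which these two partners could add; calculation alone does not settle which way such partners take in an experiment.

Trust the drawing alone for now, and read it atom by atom. The molecule `O=C1CC/[N+:3](=[CH:4]\c2ccc(Br)cc2)[N-:7]1` holds a five-membered ring with a carbonyl group in it. N3 bears the positive formal charge and a double bond to C4. N7, its neighbour in the ring, bears the negative formal charge. C4 carries the bromophenyl group and one hydrogen. In `C[CH:8]=[O:9]`, C8 is double-bonded to O9 and carries the methyl group and one hydrogen. The product `C[C@H:8]1[O:9][N:7]2C(=O)CC[N:3]2[C@@H:4]1c1ccc(Br)cc1` holds two five-membered rings, and its formal charges are gone. The new ring runs through C4, C8, O9, N7 and N3. In the product, C4 and C8 each carry four different groups.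

Two bonds form, C4-C8 and N7-O9. C4-N3 drops to a single bond, and C8-O9 drops to a single bond. The ring carbonyl group stands on both sides of the arrow. The drawing stops there, and what comes next rests on a calculation with conventions of its own. Unless the sentence names something else, read every energy as electronic energy at B3LYP-D3(BJ)/def2-SVP in the gas phase and every barrier as measured from the complex of the two partners. By bond order is meant the Wiberg bond order in the IAO basis, by charge the IAO charge.

Where do C4-C8 and N7-O9 stand on the climb? 49% of the way along the stretch of the path in which the bonds change, the electronic energy at B3LYP-D3(BJ)/def2-SVP in the gas phase lies 29.4 kcal/mol above the complex of the two partners; C4-C8 measures 1.94 Å (bond order 0.45), N7-O9 measures 2.22 Å (0.20). Where on that stretch does the saddle point lie? The transition state is reached at 64% of the stretch of the path in which the bonds change. Which of C4-C8 and N7-O9 has come further there? At the transition state, N7-O9 is less advanced than C4-C8. How much of the change in bond order have the two forming bonds made by then? The two forming bonds have made 59% of their change in bond order at the transition state, on average: by that measure (under 40% early, over 60% late) it is central; where it lies on the way, in per cent of the stretch, is another measure. The computed transition state has the exo shape.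

How high is that saddle point? The calculation gives a barrier that comes to 31.4 kcal/mol in electronic energy above the complex of the two partners at B3LYP-D3(BJ)/def2-SVP in the gas phase. Beside it stands a barrier that comes to 29.5 kcal/mol in electronic energy above the complex of the two partners at ωB97M-V/def2-TZVP//B3LYP-D3(BJ)/def2-SVP in the gas phase.

A sceptic still wants the sequence. Do C4-C8 and N7-O9 change together, or one after the other? Along the path C4-C8 changes before N7-O9. At which points do the two reach the midpoint of their change? C4-C8 reaches half of its change at 50% of the stretch of the path in which the bonds change, and N7-O9 reaches half of its change at 70% of that stretch. The path runs in one stage.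

And further along, what do C4-C8 and N7-O9 measure? 98% of the way along the stretch of the path in which the bonds change, the electronic energy at B3LYP-D3(BJ)/def2-SVP in the gas phase lies 29.3 kcal/mol above the complex of the two partners; C4-C8 measures 1.58 Å (bond order 0.91), N7-O9 measures 1.63 Å (0.75). The path goes on beyond the point at 98% of that stretch: the energy there is still 2.0 kcal/mol above the minimum at the product end of the path. The step carries a reaction energy of 27.3 kcal/mol in electronic energy between the minima at the two ends of the path at B3LYP-D3(BJ)/def2-SVP in the gas phase. On the same geometries the more reliable ωB97M-V/def2-TZVP gives this step a reaction energy of +17.2 kcal/mol.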